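Take the drawing and nothing else: `C[C:3]1=[CH:9]CCC[C@H:6]1[N:5]=[N+:7]=[N-:4]>>C[C:3]1=[CH:6]CCC[C@@H:9]1[N:4]=[N+:7]=[N-:5]`. The skeleton is a six-membered ring holding one double bond. In the reactant the azide group is attached through N5 to C6, which also carries a hydrogen. The ring neighbour of C6 is C3, which carries a methyl group and is double-bonded to C9. C9 carries a hydrogen and no other group. Which bonds must change to reach the right-hand side? N5-C6 breaks and N4-C9 forms. C3-C9 drops to a single bond and C6-C3 rises to a double bond. The azide group then stands on C9, bound through N4, and the methyl group stays on C3.

The step drawn here, read from left to right, is a [3,3]-sigmatropic shift of an allylic azide (Winstein rearrangement). The two sides of this step are mirror images of one molecule, which a drawing without stereo marks does not show: the step is degenerate.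

What has to be known next is what a barrier for this step amounts to at each level that delivers one. The saddle point and the minima on both sides were optimised at B3LYP-D3(BJ)/def2-SVP, and each further level is a single point on those geometries. How high is the barrier at the geometry's own level? What does B3LYP-D3(BJ)/def2-TZVP give, and what does M06-2X/def2-TZVP give? How far does each stand from the geometry's own level?

What follows is electronic energy at B3LYP-D3(BJ)/def2-SVP in the gas phase wherever nothing else is named, with each barrier counted from the reactant at its lowest located minimum. The path over the saddle point carries a 24.3 kcal/mol barrier in electronic energy above the reactant at its lowest located minimum at B3LYP-D3(BJ)/def2-SVP in the gas phase. The first single point brings a 22.0 kcal/mol barrier in electronic energy above the reactant at its lowest located minimum at B3LYP-D3(BJ)/def2-TZVP//B3LYP-D3(BJ)/def2-SVP in the gas phase. The second single point brings a 27.6 kcal/mol barrier in electronic energy above the reactant at its lowest located minimum at M06-2X/def2-TZVP//B3LYP-D3(BJ)/def2-SVP in the gas phase.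

A sceptic also asks what separates the two ends of the step. The calculation gives a 0.0 kcal/mol reaction energy in electronic energy between the separate, relaxed molecules of the two sides at B3LYP-D3(BJ)/def2-SVP in the gas phase. The first single point brings a 0.0 kcal/mol reaction energy in electronic energy between the separate, relaxed molecules of the two sides at B3LYP-D3(BJ)/def2-TZVP//B3LYP-D3(BJ)/def2-SVP in the gas phase. The second brings a 0.0 kcal/mol reaction energy in electronic energy between the separate, relaxed molecules of the two sides at M06-2X/def2-TZVP//B3LYP-D3(BJ)/def2-SVP in the gas phase.

What remains is the distance between the barriers, taken one level at a time. Set against B3LYP-D3(BJ)/def2-SVP, B3LYP-D3(BJ)/def2-TZVP//B3LYP-D3(BJ)/def2-SVP lowers the barrier, counted from the reactant at its lowest located minimum, by 2.3 kcal/mol, both in electronic energy in the gas phase. For the second single point, set against B3LYP-D3(BJ)/def2-SVP, M06-2X/def2-TZVP//B3LYP-D3(BJ)/def2-SVP raises the barrier, counted from the reactant at its lowest located minimum, by 3.3 kcal/mol, both in electronic energy in the gas phase.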